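Three carbonyl groups sit on the reacting carbons of this molecule, and an amino group sits on the reacting oxygen: `N[O:3][C:4](=O)C[C:6](=O)[CH:9]=O>>O=[C:4]1C[C:6]1=O.N[O:3][CH:9]=O`. This step is classed by the bonds that change in it: a carbon-carbon bond forms, a carbon-oxygen bond forms, a carbon-carbon bond breaks and a carbon-oxygen bond breaks; the other members are steps that start from one molecule, taken from two public data sets and computed anew, that share this pattern. For the class it counts which bonds change and which of them share an atom, nothing else in the molecule; no member has more than 10 non-hydrogen atoms.

What does the starting molecule look like? `N[O:3][C:4](=O)C[C:6](=O)[CH:9]=O` is an open chain. C4 is a carbonyl carbon that bears O3 and a methylene group. That methylene group links C4 to C6, a ketone carbon. C6 also bears C9, the carbon of an aldehyde group, which carries the one hydrogen among the reacting atoms. O3 is bonded to C4 and to the amino nitrogen.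

Which bonds change, and between which atoms? C6-C9 breaks, and C4-O3 breaks. C4-C6 forms, and C9-O3 forms. At the saddle point, C4, C6, C9 and O3 form a ring of four atoms.

What comes out of the step? One molecule becomes two. The new ring in `O=C1CC1=O` has three members: two carbonyl carbons and the methylene carbon between them. In `N[O:3][CH:9]=O`, O3 links the amino nitrogen to C9, which bears a hydrogen and a doubly bonded oxygen.

Electronic energies in the gas phase, barriers from the minimum at the reactant end of the path; both levels on geometries from B3LYP-D3(BJ)/def2-SVP. The barrier of this step: 90.7 kcal/mol at B3LYP-D3(BJ)/def2-SVP; 94.3 kcal/mol at ωB97M-V/def2-TZVP; the move, +3.6 kcal/mol. Eight of ten of the 95 steps of its class computed alike show a move between +1.5 kcal/mol and +8.1 kcal/mol, with a median of +4.9 kcal/mol: this step lies inside that span. For a next step of this class computed alike, add the class's median to its barrier at B3LYP-D3(BJ)/def2-SVP and allow 3.4 kcal/mol either way for the barrier at ωB97M-V/def2-TZVP: it held in eight of ten or more of these steps. Taken as it is, this step's barrier at B3LYP-D3(BJ)/def2-SVP misses the one at ωB97M-V/def2-TZVP by 3.6 kcal/mol; once the median is added the distance is 1.3 kcal/mol (the sum: 95.6 kcal/mol): within the allowance. This step belongs to the 95 steps counted.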